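I start with what is drawn. One molecule is `O=[C:8]=[CH2:7]`. C8 carries the oxygen by a double bond and is doubly bonded to C7 as well. C7 is a plain methylene end. The other molecule is `CCO[CH:5]=[CH2:4]`. C5 bears the ethoxy group through its oxygen. C4 is again a methylene end, doubly bonded to C5.

Now the product, `CCO[C@@H:5]1[C:8](=O)[CH2:7][CH2:4]1`. I trace the ring: C5, C8, C7, C4, back to C5. Four carbons as drawn. The carbonyl oxygen still sits on C8. The ethoxy group still sits on C5. So the carbon with the ethoxy group ends up next to the carbonyl carbon, and the two methylene ends are joined to each other.

That fixes the bookkeeping. C7-C4 forms. C8-C5 forms. C7-C8 drops to a single bond. C5-C4 drops to a single bond. Nothing else in the skeleton is touched; the ethyl chain is only carried along.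

I commit to that as the step. The open questions are about energy. How high is the saddle point above the two free molecules? And how does that number depend on the level at which it is evaluated?

The convention comes before any number: barriers are counted from the separated molecules; unless something else is named they are given in electronic energy, in the gas phase, at B3LYP-D3(BJ)/def2-SVP. That is also the level at which the saddle point and the minima on both sides were optimised; every other level is a single point on those structures.

The geometry's own level comes at the head of the list. For the climb the calculation finds a barrier of 32.4 kcal/mol in electronic energy above the separated molecules at B3LYP-D3(BJ)/def2-SVP in the gas phase.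

Next I keep the name of the method and change the basis set. The answer is a barrier of 30.1 kcal/mol in electronic energy above the separated molecules at B3LYP-D3(BJ)/6-31G(d)//B3LYP-D3(BJ)/def2-SVP in the gas phase.

Then I move on through the list of levels. The third one yields a barrier of 33.7 kcal/mol in electronic energy above the separated molecules at M06-2X/6-31G(d)//B3LYP-D3(BJ)/def2-SVP in the gas phase. The fourth one has a barrier of 36.6 kcal/mol in electronic energy above the separated molecules at ωB97X-D/6-311+G(d,p)//B3LYP-D3(BJ)/def2-SVP in the gas phase. The fifth one comes out with a barrier of 38.1 kcal/mol in electronic energy above the separated molecules at ωB97X-D/def2-TZVP//B3LYP-D3(BJ)/def2-SVP in the gas phase.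

The reaction energies get their own look. What does ring closure return at the geometry's own level? Computed there is a -21.1 kcal/mol reaction energy in electronic energy between the separate, relaxed molecules of the two sides at B3LYP-D3(BJ)/def2-SVP in the gas phase. In the same order of levels as before, I then find a -23.3 kcal/mol reaction energy in electronic energy between the separate, relaxed molecules of the two sides at B3LYP-D3(BJ)/6-31G(d)//B3LYP-D3(BJ)/def2-SVP in the gas phase. After it stands a -25.8 kcal/mol reaction energy in electronic energy between the separate, relaxed molecules of the two sides at M06-2X/6-31G(d)//B3LYP-D3(BJ)/def2-SVP in the gas phase. Then comes a -22.9 kcal/mol reaction energy in electronic energy between the separate, relaxed molecules of the two sides at ωB97X-D/6-311+G(d,p)//B3LYP-D3(BJ)/def2-SVP in the gas phase. The list closes with a -21.1 kcal/mol reaction energy in electronic energy between the separate, relaxed molecules of the two sides at ωB97X-D/def2-TZVP//B3LYP-D3(BJ)/def2-SVP in the gas phase.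

Now the shifts of the barrier, same order again. Set against B3LYP-D3(BJ)/def2-SVP, B3LYP-D3(BJ)/6-31G(d)//B3LYP-D3(BJ)/def2-SVP lowers the barrier, counted from the separated molecules, by 2.3 kcal/mol, both in electronic energy in the gas phase. Set against B3LYP-D3(BJ)/def2-SVP, M06-2X/6-31G(d)//B3LYP-D3(BJ)/def2-SVP raises the barrier, counted from the separated molecules, by 1.3 kcal/mol, both in electronic energy in the gas phase. Set against B3LYP-D3(BJ)/def2-SVP, ωB97X-D/6-311+G(d,p)//B3LYP-D3(BJ)/def2-SVP raises the barrier, counted from the separated molecules, by 4.2 kcal/mol, both in electronic energy in the gas phase. Set against B3LYP-D3(BJ)/def2-SVP, ωB97X-D/def2-TZVP//B3LYP-D3(BJ)/def2-SVP raises the barrier, counted from the separated molecules, by 5.7 kcal/mol, both in electronic energy in the gas phase.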